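`[CuH:4]<-1<-2(<-[P](C)(C)CCC[P]2(C)C)<-[CH:3](=[CH2:1]1)[C@]1([C@@H](C[C@@H](CC1)C(=C)COC(=O)c1ccc(cc1)F)C(C)=C)C`

The organic partner is a cyclohexane ring with a quaternary carbon that carries a methyl group and a vinyl group, and this vinyl group is held side-on on Cu4 through C1 and C3. The ring also bears an isopropenyl group and a side chain that ends in a fluorobenzoate ester. The whole step reads `[CuH:4]<-1<-2(<-[P](C)(C)CCC[P]2(C)C)<-[CH:3](=[CH2:1]1)[C@]1([C@@H](C[C@@H](CC1)C(=C)COC(=O)c1ccc(cc1)F)C(C)=C)C>>[Cu:4]<-1(<-[P](CCC[P]1(C)C)(C)C)[CH2:1][CH2:3][C@@]1(C)[C@H](C(C)=C)C[C@@H](CC1)C(=C)COC(=O)c1ccc(cc1)F`. In the starting complex Cu4 carries bis(dimethylphosphino)propane, along with the hydride H4 and the alkene. The drawing shows an insertion of an alkene into a copper-hydrogen bond that leaves copper on the end carbon. The atoms that take part are H4, Cu4, C1 and C3, and the ring with its other groups is carried along. As the drawing has it, C3-H4 forms while Cu4-H4 and Cu4-C3 break.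

Which carbon of the alkene ends up on the metal, and did the calculation settle that? The drawing set the direction of addition, the calculation did not find it, and the direction that puts Cu4 on C3 is not told here. Could the isopropenyl group or the ester have reacted instead? No other reactive group of the molecule was tested. Which spin state applies along the path? The complex was taken as a singlet throughout. Both energies and geometries come from a neural network potential named OrbMol v2; the potential was trained to reproduce ωB97M-V/def2-TZVPD, and geometries and energies carry a correction from a small network, which learned at that level from related steps but from none that leave copper on the end carbon.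

How does the hold of the metal on H4 and on C3 develop on the way to the saddle point? Cu4-H4 is 1.59 Å both before the step and at the transition state. Before the step Cu4-C3 is 2.23 Å, at the transition state 2.11 Å. What happens to the alkene itself? Before the step C3-C1 is 1.36 Å, at the saddle point 1.42 Å. How far has H4 got towards C3? C3-H4 comes to 1.74 Å at the saddle. After the step, Cu4 holds C1 by a single bond, and C1 and C3 form a saturated chain between the metal and the ring. No bond lengths are given for the end, as too few were checked.

The zero is the first minimum, in gas-phase electronic energy. The step requires a climb of 8.3 kcal/mol to the saddle point. A single initial conformer lies behind the barrier. The end lies 17.0 kcal/mol below the start. Do these energies include the vibrations of the moving atom? Electronic energies include no zero-point energy, while a hydrogen moves in this step. Were the neighbouring steps treated as well? Only this step of the cycle was calculated.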